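Two bonds have to break in `C[C@@H:1]1[CH:9]=[C:5](Oc2ccccc2)[CH2:3][S:4]1(=O)=O>>C/[CH:1]=[CH:9]\[C:5](Oc1ccccc1)=[CH2:3].O=[S:4]=O`: C1-S4 and C3-S4. No pair of atoms that stands apart in the reactant ends up bonded, and the sulfur leaves with both of its oxygens. The ring as drawn has five atoms, C1, C9, C5, C3 and S4; C1 carries the methyl group and C5 the phenoxy group.

The step drawn here, read from left to right, is a cheletropic loss of sulfur dioxide from a 3-sulfolene to a diene.

What becomes of the carbon skeleton? In the open chain, C1-C9 rises to a double bond, C5-C3 rises to a double bond, and C9-C5 drops to a single bond.

Where do the structures of this step come from? The saddle point and the minima on both sides were optimised at B3LYP-D3(BJ)/def2-SVP, and each other level named below is a single point on those geometries. Energies are given in electronic energy at B3LYP-D3(BJ)/def2-SVP in the gas phase, unless something else is named, and a barrier is counted from the reactant at its lowest located minimum.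

What does a change of level do to the barrier of this one saddle point? Take the levels one functional after another, and within each functional one basis set after another. The opening case is a change of basis set alone: going from B3LYP-D3(BJ)/def2-SVP to B3LYP-D3(BJ)/6-31G(d)//B3LYP-D3(BJ)/def2-SVP, in electronic energy in the gas phase, raises the barrier, counted from the reactant at its lowest located minimum, by 2.3 kcal/mol. A second basis set comes next: going from B3LYP-D3(BJ)/def2-SVP to B3LYP-D3(BJ)/def2-TZVP//B3LYP-D3(BJ)/def2-SVP, in electronic energy in the gas phase, raises the barrier, counted from the reactant at its lowest located minimum, by 5.0 kcal/mol. Now the functional changes as well: going from B3LYP-D3(BJ)/def2-SVP to M06-2X/6-311+G(d,p)//B3LYP-D3(BJ)/def2-SVP, in electronic energy in the gas phase, raises the barrier, counted from the reactant at its lowest located minimum, by 9.4 kcal/mol. Staying with that functional on another basis set, going from B3LYP-D3(BJ)/def2-SVP to M06-2X/def2-TZVP//B3LYP-D3(BJ)/def2-SVP, in electronic energy in the gas phase, raises the barrier, counted from the reactant at its lowest located minimum, by 13.2 kcal/mol. The remaining level brings a third functional: going from B3LYP-D3(BJ)/def2-SVP to ωB97X-D/def2-TZVP//B3LYP-D3(BJ)/def2-SVP, in electronic energy in the gas phase, raises the barrier, counted from the reactant at its lowest located minimum, by 14.5 kcal/mol.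

How high, then, does the barrier stand at each level? Starting from the level of the geometries and keeping the same order, the barrier in electronic energy above the reactant at its lowest located minimum in the gas phase, always with the saddle point and the minima on both sides as optimised at B3LYP-D3(BJ)/def2-SVP, comes to 20.6 kcal/mol at B3LYP-D3(BJ)/def2-SVP, 22.9 kcal/mol at B3LYP-D3(BJ)/6-31G(d), 25.5 kcal/mol at B3LYP-D3(BJ)/def2-TZVP, 30.0 kcal/mol at M06-2X/6-311+G(d,p), 33.8 kcal/mol at M06-2X/def2-TZVP and 35.1 kcal/mol at ωB97X-D/def2-TZVP.

And what does the whole step come to, from the sulfolene to the two products? The calculation arrives at a reaction energy of 9.9 kcal/mol in electronic energy between the separate, relaxed molecules of the two sides at B3LYP-D3(BJ)/def2-SVP in the gas phase. Beside it stand a reaction energy of 13.0 kcal/mol in electronic energy between the separate, relaxed molecules of the two sides at B3LYP-D3(BJ)/6-31G(d)//B3LYP-D3(BJ)/def2-SVP in the gas phase and a reaction energy of 13.2 kcal/mol in electronic energy between the separate, relaxed molecules of the two sides at B3LYP-D3(BJ)/def2-TZVP//B3LYP-D3(BJ)/def2-SVP in the gas phase. The next two levels give a reaction energy of 15.2 kcal/mol in electronic energy between the separate, relaxed molecules of the two sides at M06-2X/6-311+G(d,p)//B3LYP-D3(BJ)/def2-SVP in the gas phase and a reaction energy of 17.9 kcal/mol in electronic energy between the separate, relaxed molecules of the two sides at M06-2X/def2-TZVP//B3LYP-D3(BJ)/def2-SVP in the gas phase. The remaining level has a reaction energy of 17.7 kcal/mol in electronic energy between the separate, relaxed molecules of the two sides at ωB97X-D/def2-TZVP//B3LYP-D3(BJ)/def2-SVP in the gas phase.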